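I start at the reactant end of the path, with the ring whole. I write the step down so that I can read every label: `O=[S@:9]1[O:4][CH2:6][CH:3]=[CH:2][C@@H:7]1c1ccoc1>>O=[S:9]=[O:4].c1cc(/[CH:7]=[CH:2]\[CH:3]=[CH2:6])co1`. The step drawn here, read from left to right, is a retro-hetero-Diels-Alder loss of sulfur dioxide from a sultine to a diene.

I take the left side. I count the ring: S9, O4, C6, C3, C2, C7, then back to S9. That makes six atoms. S9 is bonded to O4 and to C7, and it carries a second oxygen outside the ring. O4 links S9 to the methylene carbon C6. C2 and C3 share the one carbon-carbon double bond of this ring. C7 is bonded to S9, to C2, to a hydrogen and to the furan ring.

Now the right side. Two molecules stand there, so the ring has to open in two places. C7-S9 breaks. C6-O4 breaks. That frees S9 with both its oxygens, and O4-S9 rises to a double bond. The carbon chain C7, C2, C3, C6 stays in one piece and carries the furan ring. C7-C2 rises to a double bond. C3-C6 rises to a double bond. C2-C3 drops to a single bond. Each of the six ring atoms stands in one of these bonds. That is all I can read off the drawing. The rest needs the calculation.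

I fix the terms for the numbers. Energies are given in electronic energy at B3LYP-D3(BJ)/def2-SVP in the gas phase, unless something else is named, and a barrier is counted from the minimum at the reactant end of the path. The path computed for this step runs through the endo saddle point, though the exo one is lower in energy. Bond orders are Wiberg bond orders in the IAO basis and charges are IAO charges.

My two gauges are C7-S9 and C6-O4, the bonds drawn as breaking. I read them now. At 1% of the stretch of the path in which the bonds change the electronic energy at B3LYP-D3(BJ)/def2-SVP in the gas phase is 4.1 kcal/mol above the minimum at the reactant end of the path, with C7-S9 at 1.95 Å (bond order 0.73), C6-O4 at 1.45 Å (0.92).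

C7 and C6 stay my atoms to watch. How high does the path go? In the calculation the climb comes out as a barrier of 22.2 kcal/mol in electronic energy above the minimum at the reactant end of the path at B3LYP-D3(BJ)/def2-SVP in the gas phase. Beside it stands a barrier of 28.4 kcal/mol in electronic energy above the minimum at the reactant end of the path at ωB97M-V/def2-TZVP//B3LYP-D3(BJ)/def2-SVP in the gas phase.

Where does the transition state lie? The transition state lies at 52% of the stretch of the path in which the bonds change. How far have the two breaking bonds come there? The two breaking bonds have made 57% of their change in bond order at the transition state, on average: by that measure (under 40% early, over 60% late) it is central; where it lies on the way, in per cent of the stretch, is another measure. Along the path the bonds change in one stage.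

I go back to C7-S9 and C6-O4. At 51% of the stretch of the path in which the bonds change the electronic energy at B3LYP-D3(BJ)/def2-SVP in the gas phase is 22.2 kcal/mol above the minimum at the reactant end of the path, with C7-S9 at 2.38 Å (bond order 0.35), C6-O4 at 1.89 Å (0.47). At 51% of that stretch the path is not yet at its end: the energy there lies 13.7 kcal/mol above the minimum at the product end of the path. The step as drawn carries a reaction energy in electronic energy between the minima at the two ends of the path at B3LYP-D3(BJ)/def2-SVP in the gas phase that comes to 8.5 kcal/mol.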